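`FC(F)(F)c1c[c:8]([N:2]=[N+:3]=[N-:9])[n:4]cn1`

We have one bond to make, N4-N9, and no bond drawn as broken, in this step: `FC(F)(F)c1c[c:8]([N:2]=[N+:3]=[N-:9])[n:4]cn1>>FC(F)(F)c1c[c:8]2[n:2][n:3][n:9][n:4]2cn1`. Let us read the left side slowly. The azide chain runs N2, N3, N9 from C8, with the formal plus charge on N3 and the formal minus charge on N9. C8 is a carbon of a six-membered ring that holds two nitrogens, and N4 is one of them, bonded directly to C8. The trifluoromethyl group stands on another ring carbon and keeps its place on the right side. So the end of the chain bonds to a ring atom of its own molecule. C8-N2 is drawn as a single bond on the left and gains double-bond character on the right. On the right side, a five-membered ring stands fused to the six-membered ring, and the formal charges are gone.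

As drawn, from left to right, this step is an azide-tetrazole ring closure.

One molecule goes in and one molecule comes out, so there are no partners to separate. Three things are open on our board. How high is the saddle point between the two ends? From which minimum do we count it, and what happens to the number when the level changes on the same geometries? And where does the step end?

We fix the convention now: unless something else is named, an energy here is an electronic energy at ωB97M-V/def2-TZVP on geometries from B3LYP-D3(BJ)/def2-SVP in the gas phase, and a barrier is counted from the reactant at its lowest located minimum. For this saddle point, the calculation gives a barrier of 21.2 kcal/mol in electronic energy above the reactant at its lowest located minimum at ωB97M-V/def2-TZVP//B3LYP-D3(BJ)/def2-SVP in the gas phase.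

That count starts from the reactant at its lowest located minimum. The path has a minimum of its own at its reactant end, and that is a second place to start from. Counted from that point, the saddle point carries a barrier of 21.2 kcal/mol in electronic energy above the minimum at the reactant end of the path at ωB97M-V/def2-TZVP//B3LYP-D3(BJ)/def2-SVP in the gas phase.

Now we leave the geometries alone and ask how the number depends on the level that prices them. With the saddle point and the minima on both sides kept as optimised at B3LYP-D3(BJ)/def2-SVP, the barrier in electronic energy above the reactant at its lowest located minimum in the gas phase comes to 21.7 kcal/mol at B3LYP-D3(BJ)/def2-SVP, 24.6 kcal/mol at M06-2X/def2-TZVP, 23.2 kcal/mol at ωB97X-D/def2-SVP, 22.9 kcal/mol at ωB97X-D/def2-TZVP and 21.2 kcal/mol at ωB97M-V/def2-TZVP. Each of these can be read against the level of the geometry itself. Taking them one at a time, in electronic energy in the gas phase, the change from B3LYP-D3(BJ)/def2-SVP to M06-2X/def2-TZVP//B3LYP-D3(BJ)/def2-SVP raises the barrier, counted from the reactant at its lowest located minimum, by 2.9 kcal/mol. Next on the board, in electronic energy in the gas phase, the change from B3LYP-D3(BJ)/def2-SVP to ωB97X-D/def2-SVP//B3LYP-D3(BJ)/def2-SVP raises the barrier, counted from the reactant at its lowest located minimum, by 1.5 kcal/mol. Last of the three, in electronic energy in the gas phase, the change from B3LYP-D3(BJ)/def2-SVP to ωB97X-D/def2-TZVP//B3LYP-D3(BJ)/def2-SVP raises the barrier, counted from the reactant at its lowest located minimum, by 1.2 kcal/mol.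

That leaves the other end of the path, with the ring closed. The path ends with a reaction energy of 4.8 kcal/mol in electronic energy between the minima at the two ends of the path at B3LYP-D3(BJ)/def2-SVP in the gas phase. The step has a reaction energy of -0.3 kcal/mol in electronic energy between the minima at the two ends of the path at ωB97M-V/def2-TZVP//B3LYP-D3(BJ)/def2-SVP in the gas phase.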